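`N[N:1]1C[CH:4]=[CH:5]N[C:2]1=O`

Four atoms form the ring in which the bonds change: N1, C2, C5 and C4. In the reactant `N[N:1]1C[CH:4]=[CH:5]N[C:2]1=O` they belong to a six-membered ring. N1 bears an amino group and is bonded to the carbonyl carbon C2 on one side and to a methylene group on the other. That methylene group leads on to C4, C4 is doubly bonded to C5, and C5 is joined through a ring nitrogen that carries a hydrogen back to C2.

The product `N[N:1]1C[CH:4]1[CH:5]1N[C:2]1=O` holds two three-membered rings joined by the bond between C4 and C5. One contains N1, the methylene carbon and C4. The other contains C5, the ring nitrogen and the carbonyl carbon C2.

Reading one structure against the other gives the list of changes. C2-C5 forms. N1-C4 forms. N1-C2 breaks. C5-C4 drops to a single bond. The whole reaction is `N[N:1]1C[CH:4]=[CH:5]N[C:2]1=O>>N[N:1]1C[CH:4]1[CH:5]1N[C:2]1=O`.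

What is open? How high is the barrier? Where on the path does the transition state lie? How long are the three bonds there, and what remains of N1-C2 at the product end?

Two conventions come in ahead of any number. For the energies, the level is B3LYP-D3(BJ)/def2-SVP in the gas phase and the energies are given in electronic energy, unless something else is named; a barrier is counted from the minimum at the reactant end of the path. For the bonds, the charges are IAO charges and the bond orders are of Wiberg's kind, in the IAO basis.

How many stages does the path have? The calculation finds that the path runs in one stage.

Where does the transition state lie? According to the calculation, the transition state comes at 45% of the stretch of the path in which the bonds change. As to its character, judged by how far the bond changes have come, the transition state is central.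

How high does it stand? The calculation gives a 115.6 kcal/mol barrier in electronic energy above the minimum at the reactant end of the path at B3LYP-D3(BJ)/def2-SVP in the gas phase. On the same geometries the second method gives a 111.9 kcal/mol barrier in electronic energy above the minimum at the reactant end of the path at ωB97M-V/def2-TZVP//B3LYP-D3(BJ)/def2-SVP in the gas phase.

What do the four atoms look like at the top? The things to look at are the two contacts that are to become bonds and the amide bond that is to be given up. The calculation finds that 45% into the stretch of the path in which the bonds change, the electronic energy at B3LYP-D3(BJ)/def2-SVP in the gas phase stands at 115.6 kcal/mol above the minimum at the reactant end of the path; C2-C5 is 1.62 Å long (bond order 0.64), N1-C4 is 1.75 Å long (0.58), N1-C2 is 1.69 Å long (0.62).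

Which of the carbon-carbon contact and the amide bond has come further there? By the calculation, at the transition state, C2-C5 is further along than N1-C2.

Where does each bond pass the midpoint of its own change? In the calculation, C2-C5 reaches half of its change at 34% of the stretch of the path in which the bonds change, N1-C4 reaches half of its change at 40% of that stretch, and N1-C2 reaches half of its change at 49% of that stretch.

What is left to look at beyond the top? Both small rings have to be closed, and N1 and C2 have to part. The place to check this is the product end of the stretch, where the same three bonds can be read again. There the calculation finds that 99% into the stretch of the path in which the bonds change, the electronic energy at B3LYP-D3(BJ)/def2-SVP in the gas phase stands at 95.6 kcal/mol above the minimum at the reactant end of the path; C2-C5 is 1.48 Å long (bond order 0.90), N1-C4 is 1.46 Å long (0.94), N1-C2 is 2.15 Å long (0.15).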